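`C=C[C:2]#[N+:6][O-:3].COB(OC)[C:8]#[CH:5]>>C=C[c:2]1[n:6][o:3][cH:5][c:8]1B(OC)OC`

`C=C[C:2]#[N+:6][O-:3].CC(C)(C)[C:8]#[CH:5]>>C=C[c:2]1[n:6][o:3][cH:5][c:8]1C(C)(C)C`

The two reactions drawn here belong to one class: read from left to right, each is a 1,3-dipolar cycloaddition of a nitrile oxide to an alkyne.

The single change between the two structures is the group on C8 of the alkyne: in the dimethoxyboryl member C8 bears a boron atom with two methoxy groups, in the tert-butyl member a carbon atom with three methyl groups. The partner of each alkyne is the same nitrile oxide, a chain of C2, N6 and O3. C2 is triply bonded to N6 and carries a vinyl group, N6 has a formal positive charge and O3 a formal negative charge. In each alkyne, C8 is triply bonded to C5, the terminal carbon with its hydrogen. Two bonds form in both reactions: C2-C8 joins the nitrile oxide carbon to the substituted alkyne carbon, and O3-C5 joins the oxygen to the terminal alkyne carbon. No bond breaks as drawn; C2-N6 and C8-C5 remain as bonds of the new ring. The changed group stands directly on C8, an atom of the new bond C2-C8, and next to C5. Each product is an isoxazole, a ring of five atoms in the order C2, N6, O3, C5, C8, with the vinyl group on C2, hydrogen on C5, and on C8 the dimethoxyboryl group in one product and the tert-butyl group in the other.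

Two barriers that lie 1.0 kcal/mol or less apart count as too close to call; either member's barrier starts from the separated molecules; all barriers here are electronic energies from one level, B3LYP-D3(BJ)/def2-SVP; the geometries come from the gas phase for both media.

In the gas phase the barrier is 8.8 kcal/mol for the dimethoxyboryl member and 15.1 kcal/mol for the tert-butyl member, a gap of 6.3 kcal/mol with the dimethoxyboryl member as the lower.

The barriers in a conductor-like polarizable continuum model of toluene are 10.1 kcal/mol for the dimethoxyboryl member and 16.3 kcal/mol for the tert-butyl member; the dimethoxyboryl member's is the lower by 6.2 kcal/mol.

With the change of medium the dimethoxyboryl member's barrier moves by +1.3 kcal/mol and the tert-butyl member's by +1.2 kcal/mol; the gap between the two, counted as the tert-butyl member's barrier less the dimethoxyboryl member's, changes from +6.3 kcal/mol to +6.2 kcal/mol, by 0.1 kcal/mol.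

With 182 pairs of 139 reactions of this class counted, barriers move by 1.1 kcal/mol in the median, gaps by 0.2 kcal/mol, each taken without its sign; in eight of ten pairs the gap moves by 0.5 kcal/mol at most; counted over the 99 pairs whose gap is called in the gas phase: the same order in the conductor-like model of toluene in 92, the other order in none, too close to call in 7; the count takes in this pair too.

Turning to a further pair of the class, the gap in the conductor-like model of toluene is usually found within 0.5 kcal/mol of the gap in the gas phase; a single barrier is another matter: its median move, 1.1 kcal/mol, is at least twice the gap's, 0.2 kcal/mol; these numbers leave aside how near the continuum model comes to the truth.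

This pair's gap moves by 0.1 kcal/mol, within the allowance of 0.5 kcal/mol; the dimethoxyboryl member has the lower barrier in the gas phase and in the conductor-like model of toluene alike: the order holds.

How often such an estimate holds was counted on some computed cases of the class; for further cases it may hold less often.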